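`COC(=O)Oc1ccc([C:6]2=[CH:1][C:10](=[O:8])[C:3](=[O:9])[O:5]2)cc1`

The reactant is built on a five-membered ring that holds one oxygen and four carbons. In this ring C3 carries the carbonyl oxygen O9 and is bonded to the ring oxygen O5 and to C10. C10 carries a second carbonyl oxygen, O8, which places two carbonyl groups side by side. O5 is also bonded to C6, which bears the aryl ring with its methyl carbonate group, and C6 is joined by a double bond to C1. Drawn with labels, the reaction is `COC(=O)Oc1ccc([C:6]2=[CH:1][C:10](=[O:8])[C:3](=[O:9])[O:5]2)cc1>>COC(=O)Oc1ccc([C:6]([CH:1]=[C:10]=[O:8])=[O:5])cc1.[C-:3]#[O+:9]`. The step drawn here, read from left to right, is a loss of carbon monoxide from a furan-2,3-dione to an alpha-oxoketene. Two bonds break, O5-C3 and C3-C10, and C3 leaves with O9 as carbon monoxide. On the drawing O5-C6 rises to a double bond, C10-C1 rises to a double bond, C3-O9 rises to a triple bond and C1-C6 drops to a single bond.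

From the structures one would expect O5-C3 to be the weaker and more polarized of the two breaking bonds. The forecaster reasoned that O5 would pass negative charge toward C6 and the aryl ring as that bond stretched (a mistake, since conjugation carries such a charge to C1 and O8 instead), and that C3 would take on acylium character. C3-C10 should be less polar and should lengthen later. The forecaster concluded that a single stage would carry the whole path, with the carbon-oxygen bond leading the carbon-carbon bond. The forecaster argued that the transition state would be central because the breaking bond would be strong and carbon monoxide would be stabilised only late. The forecaster guessed a value for the barrier as well.

Barriers are counted from the minimum at the reactant end of the path; unless something else is named they are given in electronic energy, in the gas phase, at B3LYP-D3(BJ)/def2-SVP. By bond order is meant the Wiberg bond order in the IAO basis. The atom to watch is C3, and in the calculation 2% into the stretch of the path in which the bonds change, the electronic energy at B3LYP-D3(BJ)/def2-SVP in the gas phase stands at 6.0 kcal/mol above the minimum at the reactant end of the path; O5-C3 is 1.49 Å long (bond order 0.86), C3-C10 is 1.62 Å long (0.83). Where does the transition state lie? The transition state comes at 49% of the stretch of the path in which the bonds change. The climb to that point comes out as a barrier in electronic energy above the minimum at the reactant end of the path at ωB97M-V/def2-TZVP//B3LYP-D3(BJ)/def2-SVP in the gas phase that comes to 28.1 kcal/mol. The profile along this path has a barrier in electronic energy above the minimum at the reactant end of the path at B3LYP-D3(BJ)/def2-SVP in the gas phase that comes to 28.5 kcal/mol. The blind forecast of 31.0 kcal/mol for the barrier in electronic energy above the minimum at the reactant end of the path at B3LYP-D3(BJ)/def2-SVP in the gas phase came out 2.5 kcal/mol too high. On the position of this saddle point, the blind forecast that the transition state would be central does not hold: judged by how far the bond changes have come at the transition state, 68% on average (under 40% early, over 60% late), the transition state is late; the per cent of the stretch says where it lies on the way, which is another measure.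

Do the two bonds at C3 change together or one after the other? O5-C3 reaches half of its change at 26% of the stretch of the path in which the bonds change, and C3-C10 reaches half of its change at 43% of that stretch. The blind forecast that O5-C3 would change before C3-C10 along the path holds: along the path O5-C3 changes before C3-C10. As for the form of the path, the forecast that the path would run in one stage holds: the path runs in one stage.

Attention returns to O5-C3 and C3-C10: 75% into the stretch of the path in which the bonds change, the electronic energy at B3LYP-D3(BJ)/def2-SVP in the gas phase stands at 26.1 kcal/mol above the minimum at the reactant end of the path; O5-C3 is 2.30 Å long (bond order 0.12), C3-C10 is 2.43 Å long (0.12). The point at 75% of that stretch is not the path's end: its energy stands 6.7 kcal/mol above the minimum at the product end of the path. The step has a reaction energy of 19.4 kcal/mol in electronic energy between the minima at the two ends of the path at B3LYP-D3(BJ)/def2-SVP in the gas phase. On the same geometries the more reliable ωB97M-V/def2-TZVP gives this step a reaction energy of +12.3 kcal/mol.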